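The forecaster in this case worked from the drawn structures alone. It was given the bonds that change, the level of the calculation and the medium, and it saw no energy, distance or bond order from that calculation.

The step it was shown is `O=[CH:6][CH:3]1CCC1>>[H][H].O=[C:6]=[C:3]1CCC1`. On the left stands an aldehyde: C6 bears the oxygen and H6, and it is joined to C3, a carbon of a four-membered ring that bears H3. On the right stand dihydrogen and a ketene. The four-membered ring survives in that product, where neither C3 nor C6 carries a hydrogen. Read from the drawing, H6-H3 forms, C6-H6 breaks, C3-H3 breaks and C6-C3 rises to a double bond. One bond forms and two break. The other three ring carbons take no part in the bonds that change. At the transition state the reacting atoms C6, H6, H3 and C3 form a ring of four atoms.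

The forecaster reasoned that this elimination would have no polar driving force and no radical stabilization. It expected the path to run through a four-membered cyclic arrangement of two carbons and two hydrogens. In the forecaster's view the cyclobutane ring would add a small penalty as C3 was forced toward planarity. It judged that H3, a tertiary hydrogen, would be somewhat weaker than a primary one and would help slightly. The forecaster inferred a figure for the barrier from these points.

It also expected a strongly endothermic step. The forecaster reasoned that such a step should have a transition state resembling the products. It expected C6-H6 and C3-H3 to be substantially stretched and H6-H3 to be largely formed. It expected C3-H3 to be stretched more than C6-H6 because the hydrogen leaving C3 would travel farther and C6 would straighten toward the ketene geometry. The forecaster concluded that the transition state would be late.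

The calculation can now be taken up in turn, energy first and geometry second. Energies are given in electronic energy at ωB97M-V/def2-TZVP//B3LYP-D3(BJ)/def2-SVP in the gas phase, unless something else is named, and a barrier is counted from the minimum at the reactant end of the path. For the step as a whole the calculation arrives at a reaction energy in electronic energy between the minima at the two ends of the path at ωB97M-V/def2-TZVP//B3LYP-D3(BJ)/def2-SVP in the gas phase that comes to 38.1 kcal/mol. The climb to the transition state comes out as an 83.7 kcal/mol barrier in electronic energy above the minimum at the reactant end of the path at ωB97M-V/def2-TZVP//B3LYP-D3(BJ)/def2-SVP in the gas phase. The blind forecast of 84.0 kcal/mol for the barrier in electronic energy above the minimum at the reactant end of the path at ωB97M-V/def2-TZVP//B3LYP-D3(BJ)/def2-SVP in the gas phase lies 0.3 kcal/mol over the calculated value and counts as a hit.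

The optimised transition state carries a single imaginary frequency of 1381i cm-1. Within that motion, of the stretching of the three forming and breaking bonds in the imaginary mode, H6-H3 makes up 61%.

The geometry can be followed bond by bond, beginning on the aldehyde carbon. There the path opens with a C6-H6 distance of 1.12 Å at the reactant end of the path and arrives at a C6-H6 distance of 1.32 Å at the transition state. The forecast of 1.45 Å for C6-H6 is 0.13 Å longer than the calculated value. The ring carbon begins with a C3-H3 distance of 1.10 Å at the reactant end of the path and reaches a C3-H3 distance of 1.74 Å at the transition state. The forecast of 1.55 Å for C3-H3 is 0.19 Å shorter than the calculated value. The two departing hydrogens meet with an H6-H3 distance of 1.06 Å, and the far end of the step has an H6-H3 distance of 0.76 Å at the product end of the path.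

Distances are one measure of the saddle point, and electron sharing is another. The bond orders are of Wiberg's kind, in the IAO basis and the charges are IAO charges, at B3LYP-D3(BJ)/def2-SVP. The three bonds to hydrogen carry C6-H6 with a bond order of 0.51 at the transition state, C3-H3 with a bond order of 0.23 and H6-H3 with a bond order of 0.27. The carbon skeleton has C6-C3 with a bond order of 1.36. Measured against the two ends of the path, H6-H3 stands at 27% of its change in bond order, C6-H6 stands at 43% of its change in bond order and C3-H3 stands at 76% of its change in bond order. H6-H3 is thus less fully formed than the forecaster expected. Along the path the bonds change in one stage. On average the three forming and breaking bonds stand at 49% of their change in bond order at the transition state. The blind forecast that the transition state would be late does not hold: this is a central transition state.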